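Which groups sit on the reacting atoms of `O=[C:2]1[CH:9]=[C:5](c2ccccc2)[C@H:6]1c1cccnc1>>O=[C:2]=[CH:9]/[C:5](c1ccccc1)=[CH:6]\c1cccnc1`? C2 is the carbonyl carbon and bears the oxygen. C9, its neighbour in the ring, bears one hydrogen. C5 bears the phenyl group and is doubly bonded to C9. C6 bears one hydrogen and the pyridyl ring, and it is singly bonded to both C5 and C2. C6 is also the one stereocentre of the reactant.

What kind of ring holds these atoms? The reactant is a cyclobutenone: a four-membered ring that contains a ketone and one carbon-carbon double bond. The ring runs from C2 to C9, on to C5 and C6, and back to C2. The phenyl group therefore stands on an alkene carbon, and the pyridyl ring stands on the saturated carbon.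

Which ring bond is lost? The product holds the phenyl and pyridyl rings and no other ring, so the cyclobutenone has opened. The bond that joins the carbonyl carbon to the carbon bearing the pyridyl ring is the one to go: C2-C6 breaks.

What happens to the other bonds of the ring? C2-C9 rises to a double bond, and C2 is then doubly bonded to both the oxygen and C9. C5-C6 rises to a double bond. C9-C5 drops to a single bond. The step touches four bonds: one breaks, and three change their order.

What becomes of the groups? The phenyl group stays on C5, the pyridyl ring stays on C6, and C9 and C6 each keep their hydrogen. No hydrogen moves, and reactant and product are isomers. The product is a vinylketene, an open chain of C2, C9, C5 and C6. In this chain C6 is a doubly bonded carbon, and the stereocentre is gone.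

How high is the saddle point that joins these two structures? Energies are electronic, at B3LYP-D3(BJ)/def2-SVP; the barrier is counted from the minimum at the reactant end of the path; each number in a solvent rests on single points at the gas-phase geometries and is set against the gas phase; 0.5 kcal/mol or less counts as about the same. For this opening of the ring, the calculation finds a barrier of 24.5 kcal/mol in the gas phase.

For acetonitrile, the conductor-like model raises the barrier by 1.6 kcal/mol; SMD raises it by 1.7 kcal/mol. For toluene, the conductor-like model raises the barrier by 0.9 kcal/mol; SMD raises it by 0.9 kcal/mol. Acetonitrile leaves the barrier 0.7 kcal/mol above where toluene leaves it, both in the conductor-like model.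

Charges are IAO charges. The labelled atoms are the carbonyl carbon C2 and the ring carbons C9, C5 and C6, and at them C2-C6 breaks, C2-C9 and C5-C6 each rise to a double bond, and C9-C5 drops to a single bond. At the transition state the labelled atoms bear 0.20 e more charge, signs aside, than at the reactant end of the path. Of every 100 steps computed alike whose labelled atoms bear over 0.10 e more charge, signs aside, at the transition state, acetonitrile in the conductor-like model lowers the barrier in 62, leaves it about the same in 21 and raises it in 17: this step is one of the 17 with the higher barrier; in SMD acetonitrile raises this step's barrier.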